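What happens to the bonds in `C1C[N+:8]([O-:1])=[CH:3]C1.C[N:7]=[CH2:9]>>C[N:7]1[O:1][N:8]2CCC[C@H:3]2[CH2:9]1`?

The bonds to be made are C3-C9 and O1-N7. As drawn, from left to right, this step is a 1,3-dipolar cycloaddition of a nitrone to an imine. This way round is one of two ways in which these two partners could add; calculation alone does not settle which way such partners take in an experiment.

One partner is a five-membered cyclic nitrone: N8 stands in the ring with a double bond to C3, carries a formal positive charge, and holds O1, which carries a formal negative charge. C3 bears one hydrogen, and three methylene carbons complete the ring. The other partner is an imine, whose N7 bears a methyl group and is double-bonded to C9, a methylene end. The drawing breaks no bond: C3-N8 drops to a single bond and C9-N7 drops to a single bond. In the product, O1 and N8 are neutral, and a new five-membered ring, N7, O1, N8, C3, C9, is fused to the old one at C3-N8. C3 is a stereocentre there.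

Every barrier here is an electronic energy at B3LYP-D3(BJ)/def2-SVP; a solvent model enters by single points alone, on the geometries optimised in the gas phase; as its zero a barrier has the separated molecules. For this step the calculation gives a barrier of 17.2 kcal/mol in a conductor-like polarizable continuum model of acetonitrile and of 15.9 kcal/mol in the SMD (solvation model based on density) continuum model of acetonitrile, a shift of -1.3 kcal/mol with the change of model. Looking at all 65 counted steps of this class, the median shift of the barrier is -1.1 kcal/mol; eight of ten lie between -1.7 kcal/mol and -0.6 kcal/mol; this step does not belong to those counted and lies within that span; most steps with a note of their own were left out of such counts, and so was this one. Should a further step of the class come up, the class's rule gives that step's barrier in the SMD model of acetonitrile as the one in the conductor-like model of acetonitrile less 1.1 kcal/mol; the margin on that is 0.6 kcal/mol, the farthest that the span runs from its median; the margin is on the shift alone, not on how true either model is; more than half of the median shift is margin here (0.6 kcal/mol of 1.1 kcal/mol): the direction carries to a further step, the size much less so. Carried out on this step, the rule gives 17.2 kcal/mol less 1.1 kcal/mol, that is 16.1 kcal/mol; the calculation in the SMD model of acetonitrile gives 15.9 kcal/mol, a distance of 0.2 kcal/mol, inside the margin; with nothing taken off the gap would be 1.3 kcal/mol.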